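Which bonds, named by their labels, have to be made and broken in `C[C:5]#[CH:6].Clc1cccc([S:3][OH:4])c1>>C/[CH:5]=[CH:6]/[S@:3](c1cccc(Cl)c1)=[O:4]`? The step drawn here, read from left to right, is a syn addition of a sulfenic acid to an alkyne over five centres, giving the vinyl sulfoxide.

What is new on the right? C5-H4 and C6-S3 form, and O4-H4 breaks, with H4 passing from O4 to C5. What are the two molecules on the left? One is propyne, where the triple bond C5-C6 joins C5, which carries the methyl group, to C6, the terminal carbon with its one hydrogen. The other is the sulfenic acid: S3 is bonded to a benzene ring and to O4, and O4 carries H4. That ring has a chlorine atom meta to S3. And on the right? The one product is a sulfoxide, with S3 bonded to the ring, to C6 and to O4. The sulfur-oxygen bond, single on the left, is drawn double here, and S3 is drawn as a stereocentre with one definite configuration. C5-C6 is a double bond in the product. C5 carries the methyl group and the former H4; C6 carries its hydrogen and S3. Where do the methyl group and S3 stand across that double bond? As drawn, they are trans, which puts H4 and S3 cis to each other.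

One set of geometries, optimised at B3LYP-D3(BJ)/def2-SVP, serves both levels; a reaction energy is the difference between the separate, relaxed molecules of the two sides; the energies are electronic, in the gas phase. The reaction energy of this step is -22.9 kcal/mol at B3LYP-D3(BJ)/def2-SVP, -27.6 kcal/mol at ωB97M-V/def2-TZVP, a shift of -4.7 kcal/mol. Over 289 counted steps of this class, the median shift is -4.4 kcal/mol, with eight of ten between -5.1 kcal/mol and -2.8 kcal/mol; this step, one of those counted, lies inside that span. For a further step in this class, its reaction energy at B3LYP-D3(BJ)/def2-SVP less 4.4 kcal/mol stands for the one at ωB97M-V/def2-TZVP, with a margin of 1.6 kcal/mol, that span's farthest reach from its median; the margin tells how well the one level can stand in for the other in this class, not how accurate either is. Worked on this step, -22.9 kcal/mol less 4.4 kcal/mol makes -27.3 kcal/mol, where ωB97M-V/def2-TZVP gives -27.6 kcal/mol; the difference, 0.3 kcal/mol, is inside the margin.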